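The bonds to be made in `[CH:5]#[N+:7][NH-:3].C1CC1[CH:9]=[CH2:4]>>C1CC1[C@@H:9]1[NH:3][N:7]=[CH:5][CH2:4]1` are C5-C4 and N3-C9, and the bonds to be cut back are C5-N7, from triple to double, and C4-C9, from double to single. The step drawn here, read from left to right, is a 1,3-dipolar cycloaddition of a nitrile imine to an alkene.

The nitrile imine `[CH:5]#[N+:7][NH-:3]` is an open chain of three heavy atoms. C5 is its carbon end and bears one hydrogen beside the triple bond to N7. N7 stands in the middle, carries the formal plus charge and has no hydrogen. N3 is the other end, singly bonded to N7, with one hydrogen and the formal minus charge. The two ends of this chain, C5 and N3, are the atoms that take up the new bonds.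

The alkene is vinylcyclopropane, `[CH2:4]=[CH:9]C1CC1`. Its double bond runs between C4, a plain methylene end with two hydrogens, and C9, which bears one hydrogen and the cyclopropyl group. That three-membered ring hangs on C9 and stands unchanged on both sides of the arrow. In the labels, C5 pairs with C4, and N3 pairs with C9.

The product `[CH:5]1=[N:7][NH:3][C@@H:9](C2CC2)[CH2:4]1` has a new five-membered ring made of C9, N3, N7, C5 and C4, with C5-N7 as its one double bond, and both formal charges are gone. C9 is now a stereocentre, drawn as one configuration, and bears hydrogen, the cyclopropyl group, N3 and C4. N3 keeps its hydrogen, and C4 is a ring methylene between C5 and C9.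

On geometries from B3LYP-D3(BJ)/def2-SVP throughout: electronic energies in the gas phase, with barriers from the separated molecules. Between B3LYP-D3(BJ)/def2-SVP and B3LYP-D3(BJ)/def2-TZVP this step's barrier moves by +2.2 kcal/mol: from 4.6 kcal/mol to 6.8 kcal/mol. Among the 173 steps of its class computed alike the median move is +2.6 kcal/mol; between +2.1 kcal/mol and +3.9 kcal/mol lie eight of ten: this step lies inside that span. In eight of ten or more of these steps the class's median, added to the barrier at B3LYP-D3(BJ)/def2-SVP, gave the barrier at B3LYP-D3(BJ)/def2-TZVP to within 1.3 kcal/mol: on a next step of the class computed alike allow for that much. For this step the sum is 7.2 kcal/mol and the barrier at B3LYP-D3(BJ)/def2-TZVP 6.8 kcal/mol: 0.4 kcal/mol apart, within the allowance; with nothing added the two barriers lie 2.2 kcal/mol apart; this step is one of the 173 steps counted.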